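Here is the step as drawn, and we begin with what sits on its reacting atoms: `N#C[C:5]1=[C:9](c2ccoc2)[C@@H:8]2O[C@H:7]1[CH:3]=[CH:1]2>>N#C[C:5]#[C:9]c1ccoc1.o1[cH:8][cH:1][cH:3][cH:7]1`. What stands on C5? The cyano group; C5 is also joined to C9 by a double bond and to C7 by a single bond. What stands on C9? A furan ring, attached through a ring carbon that has no bond to that ring's oxygen; C9 is also joined to C8. Neither C5 nor C9 carries a hydrogen. And the neighbours? C7 and C8 are the two bridgehead carbons: each carries one hydrogen, and each is bonded to the bridging oxygen. Beside them lie C3 and C1, with one hydrogen apiece, joined to each other by the remaining double bond of the reactant. So the double bond C5-C9 bears a substituent on each carbon, while the double bond C1-C3 bears only hydrogens. The reactant is bicyclic: a six-membered carbon ring spanned by a one-atom oxygen bridge.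

The step drawn here, read from left to right, is a retro-Diels-Alder loss of an alkyne from a 7-oxanorbornadiene to a furan.

Now walk through the drawing from left to right. Which bonds go? Two bonds break, C8-C9 and C7-C5, and you will find no bond forming between atoms that were apart. Those two cuts turn one molecule into two. What leaves? C5 and C9 leave as a unit, taking the cyano group and the furan ring with them, and C5-C9, a double bond on the left, is drawn as a triple bond in the alkyne. What stays behind? The oxygen with C8, C1, C3 and C7, and these five atoms are the ring of the new furan. Write that ring with alternating bonds and you can read off the rest: C8-C1 rises to a double bond, C3-C7 rises to a double bond, and C1-C3 drops to a single bond. The oxygen keeps its bonds to C8 and C7 on both sides of the arrow. The furan ring on C9 is drawn alike on both sides as well, and it stays attached to C9 in the alkyne.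

Energies are electronic, at B3LYP-D3(BJ)/def2-SVP in the gas phase, counted from the minimum at the reactant end of the path; how far a bond has come means the share made of its change in Wiberg bond order between the path's two ends. 33.6 kcal/mol is the barrier, +8.8 kcal/mol the reaction energy. The saddle point has C8-C9 at 2.06 Å (bond order 0.44) and C7-C5 at 2.25 Å (bond order 0.32). The 224 steps of its class, computed alike, have a median of 60% for how far the two breaking bonds have come at the saddle point, and eight of ten lie between 59% and 63%; here it is 60% on the mean: this step lies at that median. Cut in two at their median reaction energy, +11.2 kcal/mol, these steps stand so: the less uphill half has its saddle points at a median of 60%, the other half at 61%: within a point of each other: in this class the two halves do not part; this step is of the less uphill half. Three classes computed alike, in the order of their median reaction energies, each with that median and with the median of how far the bonds have come at its saddle points: 238 steps of the kind a hydride shift from boron to carbon in the Lewis adduct of a borane and a carbonyl compound: -37.7 kcal/mol, 9%; 106 steps of the kind a Wolff rearrangement: -23.2 kcal/mol, 40%; this step's own class, 224 steps: +11.2 kcal/mol, 60%. In this step's class the bonds have come within 3 points of the class's median in eight of ten or more of the steps: so much to allow for on a next step of the class. With the geometries unchanged, a better level, ωB97M-V/def2-TZVP, gives this step a barrier of 40.7 kcal/mol and a reaction energy of +14.4 kcal/mol. At ωB97M-V/def2-TZVP the median reaction energy for this step's class would be about +14 kcal/mol in place of +11.2 kcal/mol. At ωB97M-V/def2-TZVP the median reaction energy for the Wolff rearrangement would be about -33 kcal/mol in place of -23.2 kcal/mol.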